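`COC(=O)[C:7]([CH2:2][O:1][CH:4]=[CH2:3])=[CH2:5]`

Notes to self on the bonds at stake: C3-C5 forms and O1-C2 breaks, and nothing else is made or cut outright. The reactant is `COC(=O)[C:7]([CH2:2][O:1][CH:4]=[CH2:3])=[CH2:5]`. Reading along the chain of reacting atoms: C3 is the terminal methylene of the vinyl ether, doubly bonded to C4; C4 carries O1; O1 is tied to the methylene C2; C2 hangs on C7; and C7 is doubly bonded to the methylene C5 and also bears the methyl ester group. The product is `COC(=O)[C:7](=[CH2:2])[CH2:5][CH2:3][CH:4]=[O:1]`, an aldehyde at one end and the ester-bearing alkene at the other.

The remaining changes can be read off the two drawings. C4-O1 rises to a double bond. C2-C7 rises to a double bond. C3-C4 drops to a single bond. C7-C5 drops to a single bond. At the saddle point the reacting atoms form a ring of six atoms, in a chair shape.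

Bookkeeping next, for whenever I reread this. The saddle point and the minima on both sides were optimised at B3LYP-D3(BJ)/def2-SVP in the gas phase; the other two levels are single points on those same geometries. Convention for what comes below: the level is B3LYP-D3(BJ)/def2-SVP in the gas phase and the energies are given in electronic energy, unless something else is named; a barrier is counted from the reactant at its lowest located minimum.

Questions I want answered. How high is the barrier at the level of the geometries? What does going to each of the other two levels do to that number? And what does each level give for the reaction energy?

Shifts before absolute values. With the geometries kept, going from B3LYP-D3(BJ)/def2-SVP to M06-2X/def2-TZVP//B3LYP-D3(BJ)/def2-SVP, in electronic energy in the gas phase, raises the barrier, counted from the reactant at its lowest located minimum, by 4.4 kcal/mol. For the other single point, going from B3LYP-D3(BJ)/def2-SVP to PBE0-D3(BJ)/def2-TZVP//B3LYP-D3(BJ)/def2-SVP, in electronic energy in the gas phase, moves the barrier, counted from the reactant at its lowest located minimum, by 0.2 kcal/mol, which counts as about the same.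

Now the barriers themselves, same order of levels: on the geometries optimised at B3LYP-D3(BJ)/def2-SVP, the saddle point's and those of the minima on both sides, the barrier in electronic energy above the reactant at its lowest located minimum in the gas phase comes to 26.1 kcal/mol at B3LYP-D3(BJ)/def2-SVP, 30.6 kcal/mol at M06-2X/def2-TZVP and 26.3 kcal/mol at PBE0-D3(BJ)/def2-TZVP.

Reaction energies, again level by level. The calculation finds a -17.9 kcal/mol reaction energy in electronic energy between the separate, relaxed molecules of the two sides at B3LYP-D3(BJ)/def2-SVP in the gas phase. The single points on the two relaxed sides yield a -15.7 kcal/mol reaction energy in electronic energy between the separate, relaxed molecules of the two sides at M06-2X/def2-TZVP//B3LYP-D3(BJ)/def2-SVP in the gas phase. To close the set, there is a -18.1 kcal/mol reaction energy in electronic energy between the separate, relaxed molecules of the two sides at PBE0-D3(BJ)/def2-TZVP//B3LYP-D3(BJ)/def2-SVP in the gas phase.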